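Start with what hangs on the atoms that react. One molecule, `C/[N:7]=[N+:3](\C)[N-:8]C(=O)C(F)(F)F`, is an open chain of three nitrogens. The end nitrogen N7 carries a methyl group and is drawn with a double bond to the middle nitrogen N3. N3 carries a methyl group of its own and a formal positive charge. The other end nitrogen, N8, carries the formal negative charge and a trifluoroacetyl group, attached through its carbonyl carbon. The other molecule, `CS[C:4]#[C:9]C`, is built around one carbon-carbon triple bond. C4, at one end of that triple bond, carries a methylthio group, attached through sulfur. C9, at the other end, carries a methyl group. Neither of these two carbons has a hydrogen on it.

The two ends of the nitrogen chain add across the triple bond, and two bonds form. N7-C4 forms as a new bond, joining the methyl-bearing end nitrogen to the sulfur-bearing carbon. N8-C9 forms as a new bond, joining the acylated nitrogen to the methyl-bearing carbon. N7-N3 drops to a single bond, and the triple bond C4-C9 becomes a double bond. As drawn, nothing is cut off and no atom is lost: every atom of both molecules is in the product.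

That product, `CS[C:4]1=[C:9](C)[N:8](C(=O)C(F)(F)F)[N:3](C)[N:7]1C`, is a ring of five atoms: three nitrogens in a row and two carbons joined by a double bond. The formal charges of the open chain are gone. The methylthio group stays on C4 and the methyl group stays on C9, at the two ends of the ring double bond. The trifluoroacetyl group stays on N8, and N3 and N7 each keep their methyl group, which leaves one substituent on every ring nitrogen.

As drawn, this reaction is a 1,3-dipolar cycloaddition of an azimine to an alkyne; a card of that class is counted over 36 such reactions that we have computed ourselves, each with a path that joins its two ends; all of them pair an azimine with an internal alkyne or ethyne; the same holds of this reaction, which is not one of them. At ωB97M-V/def2-TZVP//B3LYP-D3(BJ)/def2-SVP in the gas phase, all energies are electronic; a barrier counts from the separated molecules. On the card the middle eight tenths of the barriers run from 8.0 kcal/mol to 21.5 kcal/mol, around a median of 13.7 kcal/mol: that median is the estimate for this reaction. Tried on its own members, each left out in turn, the median of the others misses the calculated barrier by 3.5 kcal/mol on the mean; 53% of these estimates lie within two kcal/mol. This reaction's calculated barrier is 13.1 kcal/mol. This barrier lies inside the span in which eight of ten of the card's barriers lie. The estimate came out 0.6 kcal/mol too high, a miss smaller than the card's mean error of 3.5 kcal/mol. At the saddle point, N7-C4: between 2.08 Å and 2.20 Å in eight of ten of the card's reactions, 2.16 Å in their median, which is the estimate, 2.13 Å in the calculation, 0.03 Å apart; N8-C9: between 2.12 Å and 2.22 Å in eight of ten of the card's reactions, 2.19 Å in their median, which is the estimate, 2.18 Å in the calculation, 0.01 Å apart. The estimate has the two forming bonds equally long to within 0.03 Å; in the calculation N8-C9 is the longer. By how far its bonds have changed, this is an early transition state.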